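Notes to self on the oxetane closure from `[CH2:8]=[CH:3]N` and `C[C:5](=[O:1])O`, giving `CC1(O)OCC1N`.

The forecaster thought at once of a thermal four-centre cycloaddition between a carbonyl group and an alkene. It reasoned that an addition of this type would have no easy path through a four-membered arrangement, so the barrier should be large. The forecaster argued that the amino group on C3 would push electron density to the far carbon C8, and that C3 would be the poorer end of the alkene. It reasoned that the pairing of atoms here would be the mismatched one, so no charge-separated stabilisation could bring the barrier down. The forecaster judged that the hydroxyl group on C5 would damp the carbonyl carbon further, and that the methyl group would add to the cost. On geometry, the forecaster reasoned that neither new bond would have grounds to run away from the other, so both should sit at alike distances, with the carbon-carbon contact expected to be the slightly shorter one. The forecaster concluded that the saddle point would be central.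

Now what the drawn structures fix. C5-C3 forms and O1-C8 forms. C3-C8 drops to a single bond, and C5-O1 drops to a single bond as well. The product ring as drawn has four members: one oxygen and three carbons. The amino group stays on C3, and the methyl and hydroxyl groups stay on C5. For naming: partner A is `[CH2:8]=[CH:3]N`, which bears C3 and C8, and partner B is `C[C:5](=[O:1])O`, which bears O1 and C5. On the course of the reaction, the path runs in one stage.

Geometry next. In the optimised saddle point the reacting atoms form a ring of four atoms, and it has a C5-C3 distance of 2.02 Å at the transition state. On that carbon-carbon contact: the forecast of 2.05 Å for C5-C3 is 0.03 Å longer than the calculated value and counts as a hit. For reference, the finished bond shows a C5-C3 distance of 1.57 Å at the product end of the path. The other contact shows an O1-C8 distance of 1.95 Å at the transition state. So the guess that the carbon-carbon contact would be the slightly shorter one does not hold. The forecast of 2.10 Å for O1-C8 is 0.15 Å longer than the calculated value and counts as a hit. Its end value is an O1-C8 distance of 1.43 Å at the product end of the path.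

Orbitals come next. In the computed frontier levels, the gap from the HOMO of partner B to the LUMO of partner A at B3LYP-D3(BJ)/def2-SVP, 8.8 eV, is larger than the gap from the HOMO of partner A to the LUMO of partner B at B3LYP-D3(BJ)/def2-SVP, 5.7 eV.

Before any charges or bond orders, the convention: bond orders are Wiberg bond orders in the IAO basis and charges are IAO charges, at B3LYP-D3(BJ)/def2-SVP. As for the flow of charge between the two molecules, partner A has given up 0.12 e of charge at the transition state. The two old double bonds appear as C3-C8 with a bond order of 1.26 at the transition state and C5-O1 with a bond order of 1.20. For the new bonds, the bond order of C5-C3 at the transition state, 0.38, and that of O1-C8, 0.35, are about the same. The calculation also assigns a synchronicity of 0.93 at the transition state. Charges on the alkene carbons, reactant against saddle point: C8 goes from a charge of -0.36 e on C8 at the reactant end of the path to a charge of -0.04 e on C8 at the transition state. C3 goes from a charge of -0.03 e on C3 at the reactant end of the path to a charge of -0.19 e on C3 at the transition state.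

How far along is the saddle point? Bond by bond, C5-C3 has made 42% of its change in bond order, and O1-C8 has made 36% of its change in bond order. For the pair, the two forming bonds have made 39% of their change in bond order on average. As to its place on the path, the blind forecast that the transition state would be central does not hold: the transition state is early.

Energies come now. The convention for them: barriers are counted from the complex of the two partners; unless something else is named they are given in electronic energy, in the gas phase, at ωB97M-V/def2-TZVP//B3LYP-D3(BJ)/def2-SVP. What does it cost to bend each molecule into shape? From the splitting of the energy, the electronic distortion energy of partner B at B3LYP-D3(BJ)/def2-SVP in the gas phase, 22.2 kcal/mol, is larger than that of partner A, 17.3 kcal/mol. Between the bent fragments there is an electronic interaction energy of 26.4 kcal/mol between the two distorted partners at the transition state at B3LYP-D3(BJ)/def2-SVP in the gas phase. The step ends with a 19.8 kcal/mol reaction energy in electronic energy between the minima at the two ends of the path at ωB97M-V/def2-TZVP//B3LYP-D3(BJ)/def2-SVP in the gas phase. Another functional on the same geometry yields a barrier in electronic energy above the complex of the two partners at M06-2X/def2-TZVP//B3LYP-D3(BJ)/def2-SVP in the gas phase that comes to 77.4 kcal/mol. The number to remember is a barrier in electronic energy above the complex of the two partners at ωB97M-V/def2-TZVP//B3LYP-D3(BJ)/def2-SVP in the gas phase that comes to 76.4 kcal/mol. Set against it, the blind forecast of 48.0 kcal/mol for the barrier in electronic energy above the complex of the two partners at ωB97M-V/def2-TZVP//B3LYP-D3(BJ)/def2-SVP in the gas phase lies 28.4 kcal/mol under the calculated value.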